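Which bonds have to be made and broken, label by label, in `C[O:3][CH:7](O)[CH:2](C)[OH:1]>>C[O:3][CH:2](C)[CH:7](O)[OH:1]`? The bonds that change in this step: two carbon-oxygen bonds form and two carbon-oxygen bonds break; the members of its class, steps that start from one molecule, drawn from two public data sets and recomputed here, share this pattern. The class takes in which changing bonds share an atom and leaves out all else in a structure; in size the members go up to 9 non-hydrogen atoms. Now put the labels on those changes: C7-O1 forms and C2-O3 forms, and C7-O3 breaks and C2-O1 breaks. What are you looking at on the left? The reactant is a single open-chain molecule, a hemiacetal. Its hemiacetal carbon, C7, bears a hydrogen, a hydroxyl group and the oxygen O3, and O3 carries a methyl group. C7 is bonded to C2, and C2 bears a hydrogen, a methyl group and the hydroxyl oxygen O1. So each reacting carbon starts out with one of the two labelled oxygens. What is new on the right? The product is also a single open-chain molecule, and O3 with its methyl group now stands on C2, which makes C2 the carbon of a methyl ether. C7 now bears two hydroxyl groups, O1 and the one it had from the start, and that makes it a geminal diol carbon. And the saddle point? There the reacting atoms C7, O3, C2 and O1 form a ring of four atoms. On geometries from B3LYP-D3(BJ)/def2-SVP throughout: electronic energies in the gas phase, with barriers from the minimum at the reactant end of the path. At M06-2X/def2-TZVP this step's barrier is 92.8 kcal/mol, at ωB97M-V/def2-TZVP 86.6 kcal/mol: a move by -6.2 kcal/mol. In its class, 127 steps computed alike, the same change comes to -5.4 kcal/mol in the median and to between -6.3 kcal/mol and -3.8 kcal/mol in eight of ten: this step lies inside that span. What carries over to a next step computed alike is the barrier at M06-2X/def2-TZVP plus the class's median, with an allowance of 1.6 kcal/mol, as an estimate of the barrier at ωB97M-V/def2-TZVP: eight of ten or more of the counted steps lay inside. With nothing added this step's barriers at M06-2X/def2-TZVP and at ωB97M-V/def2-TZVP lie 6.2 kcal/mol apart; the class's median added gives a sum of 87.4 kcal/mol, 0.8 kcal/mol away: within the allowance. The 127 steps counted include this step.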